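`C[C:9]([CH3:5])=[CH:8][CH-:7][N+:2]#[C:3]c1cccc(F)c1`

The bonds to be made and broken are H5-C3, which forms, and H5-C5, which breaks, in the reaction as drawn: `C[C:9]([CH3:5])=[CH:8][CH-:7][N+:2]#[C:3]c1cccc(F)c1>>C[C:9](=[CH2:5])/[CH:8]=[CH:7]\[N:2]=[CH:3]\c1cccc(F)c1`. As drawn, from left to right, this step is a [1,6] shift of hydrogen from a methyl group, cis to the dipole on the far carbon of the vinyl group, to the nitrile carbon of a C-vinyl nitrile ylide, giving a 2-azatriene. The reactant, `C[C:9]([CH3:5])=[CH:8][CH-:7][N+:2]#[C:3]c1cccc(F)c1`, carries a formal positive charge on N2 and a formal negative charge on C7, and N2 is joined to C3 by a triple bond. C3 bears no hydrogen and carries a phenyl ring with fluorine meta to the point of attachment. C7 and C8 each bear one hydrogen, and C8 has a double bond to C9. C9 bears two methyl groups, and one of them is C5, the carbon that holds H5. H5 passes from C5 to C3. C5-C9 rises to a double bond, C9-C8 drops to a single bond, and C8-C7 rises to a double bond. The product, `[CH2:5]=[C:9](C)/[CH:8]=[CH:7]\[N:2]=[CH:3]\c1cccc(F)c1`, carries no formal charge. In it C5 is a methylene end, and C3 bears the former H5 and the aryl ring and has a double bond to N2. The geometries are those optimised in the gas phase, and a solvent model enters by single-point energies on them; as its zero a barrier has the reactant at its lowest located minimum; the barriers told here are electronic energies, all at B3LYP-D3(BJ)/def2-SVP. From the gas phase to a conductor-like polarizable continuum model of toluene this step's barrier goes from 12.5 kcal/mol to 13.2 kcal/mol, a shift of +0.7 kcal/mol with the change of medium. In the class as counted, 166 steps, eight of ten shifts lie from +0.4 kcal/mol to +0.8 kcal/mol, around a median of +0.6 kcal/mol; this step is one of the counted; it lies within that span. If a further step of this class is in question, add 0.6 kcal/mol to the value in the gas phase, and the result estimates that step's barrier in the conductor-like model of toluene, the margin being 0.2 kcal/mol, the farthest that the span runs from its median; such a margin leaves the continuum model's own error aside. Taking this step as the case, 12.5 kcal/mol plus 0.6 kcal/mol is 13.1 kcal/mol; computed in the conductor-like model of toluene, the barrier is 13.2 kcal/mol, so that 0.1 kcal/mol lies between the two, inside the margin; had nothing been added, 0.7 kcal/mol would lie between the two.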